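Six atoms make up the ring in which the bonds change, and the labels on the reaction as drawn mark them: `CO[C:5]1=[CH:1][CH:8]=[CH:3]CC1.COC(=O)[C:4]#[C:6]C>>COC(=O)[C:4]1=[C:6](C)[C@:5]2(OC)CC[C@H:3]1[CH:8]=[CH:1]2`.

What do these atoms start as? C5, C1, C8 and C3 lie in the six-membered ring of the first reactant. C5 carries the methoxy group and is double-bonded to C1, C8 is double-bonded to C3, and a single bond joins C1 to C8. C4 and C6 are the two carbons of the triple bond in the second reactant. C4 carries the ester group and C6 the methyl group.

Which bonds must change? Two bonds form, C5-C6 and C3-C4. C5-C1 and C8-C3 each drop to a single bond, C1-C8 rises to a double bond, and C6-C4 goes from a triple bond to a double bond. The two methylene carbons between C3 and C5 end as a bridge in the product.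

The step drawn here, read from left to right, is a Diels-Alder reaction with an alkyne as the dienophile. Turning an acyl group about its bond to the alkyne carbon can give more than one saddle point, and only one of them is given here, so its barrier is not shown to be the lowest; in a check of twelve reactions of ester and ketone alkynes (b3lyp-d3bj with def2-svp, three starts each, one group turned) two or three were found, the next about as high as the lowest on ten.

How high is the saddle point, then, and is there one figure for it or several? The setting, unless another is named: electronic energy, ωB97M-V/def2-TZVP//B3LYP-D3(BJ)/def2-SVP, the gas phase, with a barrier measured from the separated molecules. On that footing the saddle point carries a 21.3 kcal/mol barrier at ωB97M-V/def2-TZVP//B3LYP-D3(BJ)/def2-SVP in the gas phase, in electronic energy, above the separated molecules.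

Does that figure stay put once vibration enters? Zero-point energy is the vibrational energy that a molecule retains even in its lowest state. With this term included, the same saddle point carries a 22.4 kcal/mol barrier at ωB97M-V/def2-TZVP//B3LYP-D3(BJ)/def2-SVP in the gas phase, in electronic energy with zero-point energy, above the separated molecules. As a shift, going from electronic energy to electronic energy with zero-point energy at B3LYP-D3(BJ)/def2-SVP in the gas phase raises the barrier, counted from the separated molecules, by 1.1 kcal/mol.

What does enthalpy do to it? The next figure is a 21.9 kcal/mol barrier at ωB97M-V/def2-TZVP//B3LYP-D3(BJ)/def2-SVP in the gas phase, in enthalpy, above the separated molecules. As a shift, going from electronic energy to enthalpy at B3LYP-D3(BJ)/def2-SVP in the gas phase moves the barrier, counted from the separated molecules, by 0.6 kcal/mol: the two values count as about the same.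

And free energy? Here the saddle point carries a 35.7 kcal/mol barrier at ωB97M-V/def2-TZVP//B3LYP-D3(BJ)/def2-SVP in the gas phase, in free energy (harmonic, 1 atm), above the separated molecules. As a shift, going from electronic energy to free energy (harmonic, 1 atm) at B3LYP-D3(BJ)/def2-SVP in the gas phase raises the barrier, counted from the separated molecules, by 14.4 kcal/mol.

How much hangs on the treatment of the low modes? Treated after Grimme, they give a 36.4 kcal/mol barrier at ωB97M-V/def2-TZVP//B3LYP-D3(BJ)/def2-SVP in the gas phase, in free energy (low modes after Grimme, 1 atm), above the separated molecules.

What remains is the standard state. With the harmonic treatment, the molar reference gives a 33.8 kcal/mol barrier at ωB97M-V/def2-TZVP//B3LYP-D3(BJ)/def2-SVP in the gas phase, in free energy (harmonic, 1 M), above the separated molecules. With the Grimme treatment, the same reference gives a 34.5 kcal/mol barrier at ωB97M-V/def2-TZVP//B3LYP-D3(BJ)/def2-SVP in the gas phase, in free energy (low modes after Grimme, 1 M), above the separated molecules.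

Where does the step lead?

The step shows a reaction energy of -40.6 kcal/mol at ωB97M-V/def2-TZVP//B3LYP-D3(BJ)/def2-SVP in the gas phase, in electronic energy, between the minima at the two ends of the path.

It also shows a reaction energy of -37.2 kcal/mol at B3LYP-D3(BJ)/def2-SVP in the gas phase, in electronic energy, between the minima at the two ends of the path.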